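Which bonds have to be made and broken in `N=[C:6](N)[NH2:4].C/[CH:2]=[CH:8]\O>>[H]/N=[C:6](/N)[CH:2](C)[CH:8](O)[NH2:4]`, and how high is the barrier of that step?

A carbon-carbon bond forms, a carbon-nitrogen bond forms, a carbon-nitrogen bond breaks and a carbon-carbon double bond becomes a single bond: this pattern the step shares with the other members of its class, steps that start from two molecules, all from a public data set, all recomputed at one level. Of a structure only the changing bonds, and which of them have an atom in common, decide on membership; 10 non-hydrogen atoms is the largest member's size.

The bonds to be made are C2-C6 and C8-N4, the bond to be broken is C6-N4, and C8-C2 drops to a single bond. One molecule is guanidine: its central carbon, C6, carries a double bond to one nitrogen and single bonds to two amino nitrogens, of which N4 is one. The other molecule is an enol: C2 and C8 are the two carbons of its double bond, C2 carries a methyl group and one hydrogen, and C8 carries a hydroxyl group and one hydrogen. At the saddle point, C2, C6, N4 and C8 form a ring of four atoms. In the product, N4 is an amino group on C8, which also bears the hydroxyl group, one hydrogen and C2. C2 now bears C6, C8, the methyl group and one hydrogen. C6 bears C2, the remaining amino group and the double bond to nitrogen, which makes it an amidine carbon.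

In this class two molecules meet at the saddle point; level, geometries and harmonic frequencies: B3LYP-D3(BJ)/def2-SVP, gas phase; both barriers count from the separated molecules. The energy that vibrations keep at absolute zero, the zero-point energy, differs between starting point and saddle point: that difference is added to the electronic barrier. The electronic barrier of this step, 57.6 kcal/mol, becomes 58.5 kcal/mol with zero-point energy: the correction amounts to +0.9 kcal/mol. Four in five of 210 counted steps of the class show a correction from +0.3 kcal/mol to +1.9 kcal/mol, median +1.1 kcal/mol; this step's correction lies inside that range. A margin of 0.8 kcal/mol around the electronic barrier plus 1.1 kcal/mol took in at least four in five of these steps: keep it for a further step. Here: 58.7 kcal/mol by the sum, 58.5 kcal/mol by the calculation: 0.2 kcal/mol apart, inside the margin.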